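What stands on the reacting atoms can be read off the drawings. In the nitrone `C=C/[CH:4]=[N+:3](/C)[O-:7]`, C4 is double-bonded to N3 and carries a vinyl group and one hydrogen. N3 carries a methyl group and a formal positive charge, and O7 carries a formal negative charge. In the alkyne `c1coc(C[C:1]#[CH:8])n1`, the terminal carbon C8 bears one hydrogen. The substituted carbon C1 bears a methylene group, and that methylene group leads to an oxazole ring.

The question at the fork is which end of the triple bond meets which end of the nitrone. Each path is named here by the atom of the nitrone that receives the substituted carbon C1. The substituted carbon at carbon path forms C4-C1 and O7-C8: `C=C/[CH:4]=[N+:3](/C)[O-:7].c1coc(C[C:1]#[CH:8])n1>>C=C[C@@H:4]1[N:3](C)[O:7][CH:8]=[C:1]1Cc1ncco1`. The substituted carbon at oxygen path forms C4-C8 and O7-C1: `C=C/[CH:4]=[N+:3](/C)[O-:7].c1coc(C[C:1]#[CH:8])n1>>C=C[C@H:4]1[N:3](C)[O:7][C:1](Cc2ncco2)=[CH:8]1`. The products are `C=C[C@H:4]1[C:1](Cc2ncco2)=[CH:8][O:7][N:3]1C` and `C=C[C@@H:4]1[CH:8]=[C:1](Cc2ncco2)[O:7][N:3]1C`. Each holds a five-membered ring of C4, N3, O7 and the two alkyne carbons. In each of them C4-N3 drops to a single bond and C1-C8 drops to a double bond. The two rings differ in the position of the methylene group, which stands on the ring carbon bound to C4 in one and on the ring carbon bound to O7 in the other.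

The forecaster judged that the vinyl group on C4 and the methylated nitrogen beside it left less room at C4 than at the open oxygen end. It reasoned that the bare terminal carbon C8 should go to C4 and that the substituted carbon C1 should go to O7. The forecaster also reasoned that the alkyl group should donate into the triple bond and make C8 the more nucleophilic end of the alkyne. Such a carbon would pair naturally with the electrophilic carbon of the nitrone. The forecaster argued that the alternative would bring the methylene group up against C4 and would bond the more nucleophilic alkyne end to the nucleophilic oxygen. The forecaster expected that the substituted carbon at oxygen path would have the lower barrier.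

The setting, unless another is named: electronic energy, ωB97M-V/def2-TZVP//B3LYP-D3(BJ)/def2-SVP, the gas phase, with a barrier measured from the separated molecules. Turning to the two barriers, the blind forecast that the substituted carbon at oxygen path would have the lower barrier does not hold: the barrier in electronic energy above the separated molecules at ωB97M-V/def2-TZVP//B3LYP-D3(BJ)/def2-SVP in the gas phase on the substituted carbon at carbon path, 12.3 kcal/mol, and that on the substituted carbon at oxygen path, 13.0 kcal/mol, are about the same.

Two forming bonds mark each saddle point, and in both transition states the reacting atoms form a ring of five atoms. Bond orders are Wiberg bond orders in the IAO basis, at B3LYP-D3(BJ)/def2-SVP. The optimised structure on the one path shows C4-C1 at 2.24 Å and O7-C8 at 1.98 Å at the transition state of the substituted carbon at carbon path. Its counterpart on the other path shows C4-C8 at 2.20 Å and O7-C1 at 2.06 Å at the transition state of the substituted carbon at oxygen path.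

How far has each path come at its saddle point? The transition state is early in both paths. O7-C8 and C4-C1 are about equally far along at the transition state of the substituted carbon at carbon path. The two paths are about the same in the mean share of their change in bond order that the two forming bonds have made and the synchronicity, all at the transition state.

Set side by side, the barrier in electronic energy above the separated molecules at ωB97M-V/def2-TZVP//B3LYP-D3(BJ)/def2-SVP in the gas phase of the substituted carbon at oxygen path and that of the substituted carbon at carbon path lie 0.7 kcal/mol apart, which counts as about the same. The substituted carbon at carbon path and the substituted carbon at oxygen path lie too close to name a winner.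

Beyond the saddle points lie the two ring products, and the reaction energy in electronic energy between the separate, relaxed molecules of the two sides at ωB97M-V/def2-TZVP//B3LYP-D3(BJ)/def2-SVP in the gas phase on the substituted carbon at oxygen path, -47.7 kcal/mol, is lower than that on the substituted carbon at carbon path, -46.5 kcal/mol. Returning to the barriers, the barrier in electronic energy above the separated molecules at B3LYP-D3(BJ)/def2-SVP in the gas phase on the substituted carbon at carbon path, 7.7 kcal/mol, is lower than that on the substituted carbon at oxygen path, 9.5 kcal/mol.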